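Which bonds change, and between which atoms, in the step `C[C@@H](O)C[NH:9][CH:1]=O>>C[C@@H](O)C[N:9]=[C:1]=O.[H][H]`? The bonds change in a ring of four reacting atoms at the saddle point: H1, C1, N9 and H9. In this step a hydrogen-hydrogen bond forms, a carbon-hydrogen bond breaks, a hydrogen-nitrogen bond breaks and a carbon-nitrogen single bond becomes a double bond; the steps of its class, steps that start from one molecule, taken from two public data sets and computed anew, all share this pattern of bonds between the same elements. In the steps of one class the same bonds change and the same ones share an atom; the members have at most 8 non-hydrogen atoms.

The reactant is a formamide with a three-carbon chain on its nitrogen, and that chain carries a hydroxyl group. C1 is the formyl carbon: it bears H1, a doubly bonded oxygen and N9. N9 bears C1, H9 and a methylene carbon. The methylene carbon is joined to a stereogenic carbon that bears the hydroxyl group, a methyl group and a hydrogen. No atom carries a formal charge on either side of the arrow. One molecule stands on the left of the arrow and two on the right. H1 and H9 are bonded to each other nowhere in the reactant; they stand on neighbouring atoms, joined by N9-C1, which is drawn as a single bond. The C1-H1 bond breaks, and the N9-H9 bond breaks. The H9-H1 bond forms, and that new bond is the whole of the second product, dihydrogen. N9-C1 rises to a double bond. The organic product is an isocyanate: C1 now bears two double bonds, one to N9 and one to oxygen, and N9 bears the methylene carbon as its one other neighbour.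

One level throughout, B3LYP-D3(BJ)/def2-SVP, gas phase, geometries and harmonic frequencies included; in this class one molecule passes through the saddle point; each barrier is taken from the minimum at the reactant end of the path. No vibration is ever at rest; what all of them keep at absolute zero is the zero-point energy, and its change enters the barrier. This step's barrier is 84.6 kcal/mol in electronic energy and 77.5 kcal/mol with zero-point energy: a correction of -7.1 kcal/mol. Counted over 50 of the class's steps, the correction has a median of -6.8 kcal/mol; the middle four fifths reach from -8.1 kcal/mol to -6.3 kcal/mol; the step told here lies inside that range. With 6.8 kcal/mol taken off, the electronic barrier met the barrier with zero-point energy within 1.3 kcal/mol in at least four of five counted steps; the same serves for a further step of the class. For this step the median correction gives 77.8 kcal/mol, the computed barrier 77.5 kcal/mol: a gap of 0.3 kcal/mol, inside the margin.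

How often such an estimate holds was counted on some computed cases of the class; for further cases it may hold less often.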